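`CC[N:5]=[N+:7]=[N-:1].CS(=O)(=O)/[CH:8]=[CH:4]/C>>CC[N:5]1[N:7]=[N:1][C@H:8](S(C)(=O)=O)[C@H:4]1C`

`C=C[N:5]=[N+:7]=[N-:1].CS(=O)(=O)/[CH:8]=[CH:4]/C>>C=C[N:5]1[N:7]=[N:1][C@@H:8](S(C)(=O)=O)[C@@H:4]1C`

The pair shown is made of two reactions of a single class: each time, from left to right as drawn, a 1,3-dipolar cycloaddition of an azide to an alkene.

In both the ethyl member and the vinyl member, the left-hand side holds the same alkene, whose double bond joins C8, bearing a methylsulfonyl group, to C4, bearing a methyl group. Beside it stands an azide, a chain of the three nitrogen atoms N5, N7 and N1, with a formal positive charge on N7 and a formal negative charge on N1. The right-hand side of each reaction is a single molecule, a five-membered ring of N5, N7, N1, C8 and C4 that carries no formal charge. This ring has two bonds that the left-hand side lacks: N5-C4 and N1-C8. The C4-C8 double bond drops to a single bond, and the N5-N7 double bond drops to a single bond; no pair of atoms bonded on the left-hand side is parted on the right-hand side. The one group changed sits on N5, itself an atom whose bonds change: an ethyl group in the ethyl member, a vinyl group in the vinyl member. On the left-hand side N5 is one end of the azide chain; on the right-hand side it is a ring atom bonded to N7 and C4.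

One definition serves both members: right-hand side less left-hand side, taken between the separate, relaxed molecules of the two sides; a difference of 1.0 kcal/mol or less is too close to call; above that, the lower reaction energy is the more negative or less positive one; what is compared throughout is the electronic reaction energy in the gas phase; the same structures, those optimised at B3LYP-D3(BJ)/def2-SVP, are used at both levels.

The ethyl member has a reaction energy of -33.2 kcal/mol at B3LYP-D3(BJ)/def2-SVP, the vinyl member one of -33.1 kcal/mol: too close to call, the difference being 0.1 kcal/mol.

The ethyl member's reaction energy at B3LYP-D3(BJ)/def2-TZVP amounts to -23.8 kcal/mol, the vinyl member's to -25.1 kcal/mol; the vinyl member's reaction energy is the lower of the two, by 1.3 kcal/mol.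

The vinyl member's reaction energy less the ethyl member's equals the energy of an exchange on paper, in which the vinyl member's reaction runs forwards and the ethyl member's backwards.

The shifts from B3LYP-D3(BJ)/def2-SVP to B3LYP-D3(BJ)/def2-TZVP are +9.4 kcal/mol (the ethyl member) and +8.0 kcal/mol (the vinyl member); the difference was +0.1 kcal/mol and becomes -1.3 kcal/mol: a change of 1.4 kcal/mol.

The count for this class covers 837 pairs built from 758 reactions: the median sizes are 6.8 kcal/mol for the shift of a reaction energy and 0.5 kcal/mol for the change of a difference; in eight pairs out of ten the change stays at 1.0 kcal/mol or less; a lower member is named at B3LYP-D3(BJ)/def2-SVP in 574 pairs; at B3LYP-D3(BJ)/def2-TZVP that member stays lower in 490, gives way in 1, and the call is too close in 83; this pair is one of the pairs counted for the class.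

For a pair of the class that was not counted, the difference at B3LYP-D3(BJ)/def2-TZVP can be put equal to the one at B3LYP-D3(BJ)/def2-SVP, a rule that is off by 1.0 kcal/mol or less eight times out of ten; of the 574 ranked pairs the ranking survives in 490; for a single reaction energy the median shift is 6.8 kcal/mol: at least twice a difference's 0.5 kcal/mol; the counts compare one setting with the other and give no verdict on either level.

In this pair the difference changes by 1.4 kcal/mol, outside the rule's 1.0 kcal/mol; no ranking can be given at B3LYP-D3(BJ)/def2-SVP; at B3LYP-D3(BJ)/def2-TZVP the vinyl member is the lower.

How often such an estimate holds was counted on some computed cases of the class; for further cases it may hold less often.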